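Start with the drawing, and look at what sits on each reacting atom. Here is the step: `O=c1o[cH:4][cH:2][cH:5][cH:9]1.CO[C:8](C)=[CH2:1]>>CO[C@@:8]1(C)[C@@H:4]2OC(=O)[C@@H:9]([CH:5]=[CH:2]2)[CH2:1]1`. In `O=c1[cH:9][cH:5][cH:2][cH:4]o1` you have a ring of six atoms: a ring oxygen, a carbonyl carbon and four carbons that each carry one hydrogen. C4 is bonded directly to the ring oxygen. C9 sits on the other side, next to the carbonyl carbon. Between C4 and C9 run C2 and C5. Now the partner, `[CH2:1]=[C:8](C)OC`. C8 carries a methoxy group and a methyl group, and C1 is a methylene end with two hydrogens. The step drawn here, read from left to right, is a Diels-Alder reaction of a 2-pyrone with an alkene.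

What must change, going by the drawing? C9-C1 forms and C4-C8 forms: two new bonds, each joining one molecule to the other. So C9, the atom beside the carbonyl carbon, ends up joined to the methylene end, and C4, the atom beside the ring oxygen, ends up joined to the carbon with the methoxy group. Hence C4 and C8 are neighbours in the product, and each still holds its oxygen. C1-C8, C4-C2 and C5-C9 drop to single bonds, and C5-C2 rises to a double bond. The ring oxygen and the carbonyl carbon stay in place as a bridge from C4 to C9.

Now walk the path from the reactant end, and ask as you go. What follows is electronic energy at B3LYP-D3(BJ)/def2-SVP in the gas phase wherever nothing else is named, with each barrier counted from the complex of the two partners. Also, the bond orders are of Wiberg's kind, in the IAO basis. Keep your eye on two pairs of atoms, C9 with C1 and C4 with C8: the point at 4% of the stretch of the path in which the bonds change has an electronic energy at B3LYP-D3(BJ)/def2-SVP in the gas phase of 15.2 kcal/mol above the complex of the two partners, with 2.59 Å for C9-C1 (bond order 0.06), 2.63 Å for C4-C8 (0.05). Where does the transition state lie? The transition state lies at 47% of the stretch of the path in which the bonds change. Return to C9, C1, C4 and C8 there: the point at 47% of the stretch of the path in which the bonds change has an electronic energy at B3LYP-D3(BJ)/def2-SVP in the gas phase of 30.1 kcal/mol above the complex of the two partners, with 2.16 Å for C9-C1 (bond order 0.43), 2.19 Å for C4-C8 (0.37).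

How high is the climb to that point? The calculation puts it at a barrier of 30.1 kcal/mol in electronic energy above the complex of the two partners at B3LYP-D3(BJ)/def2-SVP in the gas phase, and beside that stands a barrier of 33.3 kcal/mol in electronic energy above the complex of the two partners at ωB97M-V/def2-TZVP//B3LYP-D3(BJ)/def2-SVP in the gas phase. How far have the bond changes come at the transition state? Judged by how far the bond changes have come at the transition state, 42% on average (under 40% early, over 60% late), the transition state is central; the per cent of the stretch says where it lies on the way, which is another measure. Along the path the bonds change in one stage. Do C9-C1 and C4-C8 change together, or one after the other? Along the path C9-C1 and C4-C8 change together.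

From the point at 47% of the stretch of the path in which the bonds change the energy has 41.9 kcal/mol yet to fall to the minimum at the product end of the path. The step comes to a reaction energy of -11.8 kcal/mol in electronic energy between the minima at the two ends of the path at B3LYP-D3(BJ)/def2-SVP in the gas phase. On the same geometries the more reliable ωB97M-V/def2-TZVP gives this step a reaction energy of -18.8 kcal/mol.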